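Start with what the forecaster could see, and what stayed hidden. It had the drawn amino aldehyde `C[C@H:4]([CH:7]=O)[C@@H:1](C)[NH2:2]`, the two products `C/[CH:4]=[CH:1]\C` and `O=[CH:7][NH2:2]`, and the list of bonds that change. It had no energy, no length and no geometry from the calculation.

What do the drawings alone tell you? N2 sits on C1, and the formyl carbon C7 sits on the neighbouring C4. N2-C7 forms. C1-N2 breaks, and C4-C7 breaks as well. C1-C4 rises to a double bond. The reacting atoms C1, N2, C7 and C4 make a ring of four atoms at the transition state.

How did the forecaster get from there to a barrier? The forecaster reasoned that a thermal shift through four centres would suffer from poor orbital overlap. It thought that the carbonyl group would help by taking up the nitrogen lone pair, and that the two methyl groups would stabilise the developing double bond. The forecaster judged that neither help could rescue the process, so it expected a high barrier. On the lengths, the forecaster argued that both breaking bonds should be stretched but still present, since the new bond would have to be well formed beforehand. It expected the carbon-carbon bond to be harder to loosen, and it guessed that this bond would be the slightly longer of the two. With bonds partly made and partly broken, the forecaster pictured a transition state lying centrally on the path.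

Now to the calculation, geometry first. Take the bond from C1 to nitrogen: the optimised structures have C1-N2 at 1.46 Å at the reactant end of the path and C1-N2 at 2.02 Å at the transition state. For this length, the forecast of 2.10 Å for C1-N2 is 0.08 Å longer than the calculated value and counts as a hit. And the bond that carries the formyl group? The same structures show C4-C7 at 1.52 Å at the reactant end of the path and C4-C7 at 1.84 Å at the transition state. The forecast of 2.15 Å for C4-C7 is 0.31 Å longer than the calculated value. The guess that C4-C7 would be longer than C1-N2 at the transition state does not hold.

How high is the saddle point? You need a convention here: energies are given in electronic energy at ωB97M-V/def2-TZVP//B3LYP-D3(BJ)/def2-SVP in the gas phase, unless something else is named, and a barrier is counted from the minimum at the reactant end of the path. The climb is found as a barrier in electronic energy above the minimum at the reactant end of the path at ωB97M-V/def2-TZVP//B3LYP-D3(BJ)/def2-SVP in the gas phase that comes to 60.7 kcal/mol. Set against that figure, the blind forecast of 55.0 kcal/mol for the barrier in electronic energy above the minimum at the reactant end of the path at ωB97M-V/def2-TZVP//B3LYP-D3(BJ)/def2-SVP in the gas phase lies 5.7 kcal/mol under the calculated value.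

Where on the path does the saddle point stand? A word on the measures: charges are IAO charges and bond orders are Wiberg bond orders in the IAO basis, at B3LYP-D3(BJ)/def2-SVP. Bond by bond, N2-C7 stands at 67% of its change in bond order at the transition state, C1-N2 stands at 59% of its change in bond order, and C4-C7 stands at 43% of its change in bond order. On average the three forming and breaking bonds stand at 56% of their change in bond order. As to the position, the blind forecast that the transition state would be central holds: the saddle point is central.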